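Let us put the drawing on the board: `Br[c:7]1[cH:8][cH:3]o[cH:9]1.O=C1C=C(Br)C(=O)[CH:6]=[CH:2]1>>O=C1C=C(Br)C(=O)[C@@H:6]2[C@@H:3]3O[C@@H:9]([C:7](Br)=[CH:8]3)[C@H:2]12`. In the furan ring of `Br[c:7]1[cH:8][cH:3]o[cH:9]1` the bromine sits on C7, and C7 is bonded to C9, one of the two ring carbons attached to oxygen. The other such carbon, C3, carries a hydrogen and has C8, which also carries a hydrogen, as its carbon neighbour. In `O=C1[CH:2]=[CH:6]C(=O)C(Br)=C1` the six-membered ring holds two carbonyl groups. C6 and C2 each carry a hydrogen and each stand next to a carbonyl carbon. The bromine of this ring sits on the other carbon-carbon double bond.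

Two bonds form: C3-C6 and C9-C2. C8-C7 rises to a double bond, C3-C8 drops to a single bond, C7-C9 drops to a single bond, and C6-C2 drops to a single bond. The step drawn here, read from left to right, is a Diels-Alder reaction. At the saddle point the reacting atoms form a ring of six atoms, and the shape is exo.

We optimise that saddle point and the minima on both sides at B3LYP-D3(BJ)/def2-SVP, and every other level is a single point on those structures. What does each change of level do to the barrier? How high is the barrier at each level? And what becomes of the reaction energy?

Before the first number, we fix the setting, unless another is named: electronic energy, B3LYP-D3(BJ)/def2-SVP, the gas phase, with a barrier measured from the separated molecules.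

We begin with the same functional on another basis set: in electronic energy in the gas phase, the change from B3LYP-D3(BJ)/def2-SVP to B3LYP-D3(BJ)/6-31G(d)//B3LYP-D3(BJ)/def2-SVP moves the barrier, counted from the separated molecules, by 0.7 kcal/mol: the two values count as about the same. Now another functional on the same basis set: in electronic energy in the gas phase, the change from B3LYP-D3(BJ)/def2-SVP to ωB97X-D/def2-SVP//B3LYP-D3(BJ)/def2-SVP raises the barrier, counted from the separated molecules, by 1.5 kcal/mol. Then another functional and another basis set at once: in electronic energy in the gas phase, the change from B3LYP-D3(BJ)/def2-SVP to M06-2X/def2-TZVP//B3LYP-D3(BJ)/def2-SVP raises the barrier, counted from the separated molecules, by 3.7 kcal/mol.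

Now the barriers themselves, in the same sequence. At the head of the column we write a barrier that comes to 11.2 kcal/mol above the separated molecules, in electronic energy at B3LYP-D3(BJ)/def2-SVP in the gas phase. Beneath it stands a barrier that comes to 10.5 kcal/mol above the separated molecules, in electronic energy at B3LYP-D3(BJ)/6-31G(d)//B3LYP-D3(BJ)/def2-SVP in the gas phase. The next line carries a barrier that comes to 12.7 kcal/mol above the separated molecules, in electronic energy at ωB97X-D/def2-SVP//B3LYP-D3(BJ)/def2-SVP in the gas phase. The column closes with a barrier that comes to 14.9 kcal/mol above the separated molecules, in electronic energy at M06-2X/def2-TZVP//B3LYP-D3(BJ)/def2-SVP in the gas phase.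

What about the two ends of the step, with `O=C1C=C(Br)C(=O)[C@H]2[C@@H]1[C@H]1O[C@@H]2C=C1Br` on the right? The column for this quantity opens with a reaction energy of -9.2 kcal/mol between the separate, relaxed molecules of the two sides, in electronic energy at B3LYP-D3(BJ)/def2-SVP in the gas phase. Beneath it stands a reaction energy of -10.8 kcal/mol between the separate, relaxed molecules of the two sides, in electronic energy at B3LYP-D3(BJ)/6-31G(d)//B3LYP-D3(BJ)/def2-SVP in the gas phase. The next line carries a reaction energy of -15.5 kcal/mol between the separate, relaxed molecules of the two sides, in electronic energy at ωB97X-D/def2-SVP//B3LYP-D3(BJ)/def2-SVP in the gas phase. The column closes with a reaction energy of -10.1 kcal/mol between the separate, relaxed molecules of the two sides, in electronic energy at M06-2X/def2-TZVP//B3LYP-D3(BJ)/def2-SVP in the gas phase.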